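`CC(C)(C)[C@H]1C[C:1](=[O:2])C[C@H](C(C)(C)C)N1N=O.[IrH+:5]<-1<-2<-3<-4<-5([O:6]CC[NH:7]1C)<-[cH]1[cH]2[cH]5[cH]3[cH-]41`

Next to the metal we find the hydride H5 on Ir5, and on the bound nitrogen N7 the hydrogen H7 with a methyl group. An ethylene chain runs from N7 to O6, and O6 is bonded to Ir5, which gives a chelate ring. The carbocycle on Ir5 has a hydrogen on every carbon. The partner is a ketone, with C1 double-bonded to O2, in a piperidine ring. That ring nitrogen carries a nitroso group, and the ring carbons bonded to it each carry a tert-butyl group. We put the whole step on the board: `CC(C)(C)[C@H]1C[C:1](=[O:2])C[C@H](C(C)(C)C)N1N=O.[IrH+:5]<-1<-2<-3<-4<-5([O:6]CC[NH:7]1C)<-[cH]1[cH]2[cH]5[cH]3[cH-]41>>CC(C)(C)[C@H]1C[CH:1]([OH:2])C[C@H](C(C)(C)C)N1N=O.[Ir+:5]<-1<-2<-3<-45([N:7](CC[O:6]5)C)<-[cH]5[cH]1[cH-]4[cH]2[cH]53`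

Arrows mark ligand atoms that lend electrons to the metal, and arrows from neighbouring carbons stand for one side-on hold. The source of energies and coordinates is OrbMol v2, which is a neural network potential. In the starting complex Ir5 carries cyclopentadienyl and an amino alkoxide. The charges drawn on the metal and on its ring cancel, and the complex is neutral. The step is the reduction of a carbonyl group by an iridium hydride and the amine bound beside it. As the drawing has it, C1-H5 and O2-H7 form, and Ir5-H5 and N7-H7 break. The two drawn molecules form one complex at the start and at the end. On the product side we read a secondary alcohol at C1, with the tert-butyl groups and the nitroso group untouched, and an iridium centre that keeps its chelate and carries no hydride.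

The drawing leaves us several questions, and we take them in turn. How long are the bonds that H5 and H7 must leave? At the outset Ir5-H5 is 1.58 Å, at the top 1.86 Å, and at the outset N7-H7 is 1.02 Å, at the top 1.20 Å. How far along is each hydrogen at the top? At the transition state the hydride lies nearer to carbon than to the metal but still bridges both, and the proton is on the move. The saddle-point length of O2-H7 is left out, as the method fixes it less well. Where do they settle? C1-H5 goes from 1.25 Å at the top to 1.10 Å at the finish, and O2-H7 is 0.97 Å at the finish. What happens to the carbonyl on the way? At the outset O2-C1 is 1.22 Å, at the top 1.32 Å, at the finish 1.42 Å. Does the chelate tighten on Ir5 as N7 gives up H7? Ir5-N7 passes from 2.13 Å at the outset to 2.08 Å at the top and to 1.93 Å at the finish, and Ir5-O6 is 2.07 Å at the outset, 2.01 Å at the top and 1.97 Å at the finish. Do the travelling hydrogens run in line between their partners? The angle Ir5-H5-C1 measures 152° at the top, and the angle N7-H7-O2 measures 169° at the top.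

What does the climb cost, and where does the finish sit? OrbMol v2 aims to copy ωB97M-V/def2-TZVPD; a small network trained at this level on similar steps corrected its electronic energies. Electronic energies hold no zero-point energy, and a hydrogen moves in this step. Barriers are counted from the starting form, as gas-phase electronic energy. We climb over a barrier that comes to 25.0 kcal/mol. The start is one located arrangement of the partners, in one conformer, which need not be the lowest. The second minimum sits 8.2 kcal/mol above the first, and from that second minimum we face a barrier that comes to 16.8 kcal/mol for the way back. This is one step of the cycle, from a complex treated as formed.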